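Bonds to make and break, by atom label, read off this drawing: `F[C:5]F.C[C:1](Br)=[CH2:3]>>C[C@:1]1(Br)[C:5](F)(F)[CH2:3]1`. The step drawn here, read from left to right, is an addition of a singlet carbene to an alkene (cyclopropanation).

Left side, two molecules. The carbene is difluorocarbene, `F[C:5]F`: C5 carries two fluorines, has no formal charge as drawn, and is two-coordinate. The alkene is `C[C:1](Br)=[CH2:3]`. Its double bond C3-C1 joins a methylene end at C3 to C1, and C1 bears a bromine and a methyl group. Right side, one molecule: `C[C@:1]1(Br)[C:5](F)(F)[CH2:3]1`, a cyclopropane with C1, C3 and C5 as its ring atoms. Two bonds form, C5-C3 and C5-C1, and both are new bonds to the carbene carbon. C3-C1 drops to a single bond. No atom is lost from either molecule. C5 is four-coordinate on the right. C1 and C3 each have three neighbours on the left and four on the right. C1 is a stereocentre in the product, drawn as one configuration, and the alkene has no stereocentre at that carbon.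

For both reaction energies the reactant side's energy is taken off the product side's: a difference between the separate, relaxed molecules of the two sides; throughout this class two molecules become one; the geometries, the harmonic frequencies and the energies all come from one level, B3LYP-D3(BJ)/def2-SVP in the gas phase; each species counts as an ideal gas at 1 atm, 298.15 K. This step has an electronic reaction energy of -52.0 kcal/mol; in free energy it stands at -35.5 kcal/mol: a correction of +16.5 kcal/mol. +13.5 kcal/mol is the entropy term by itself: two freely moving molecules have become one, which trades translation and rotation for vibration; beside the entropy term stands +3.0 kcal/mol of zero-point energy and thermal enthalpy. Class aside, over 22,021 computed steps in which two molecules become one, none larger than 28 non-hydrogen atoms, the median of the corrections is +18.1 kcal/mol and four in five fall between +16.1 kcal/mol and +19.7 kcal/mol; where no class is known, add 18.1 kcal/mol to the electronic reaction energy and keep a margin of 2.0 kcal/mol. That count is mostly of cycloadditions, though, and a whole class of any kind can lie outside its margin, often at about 15 kcal/mol. Counting this class alone, 134 steps give a median correction of +16.7 kcal/mol, four in five between +16.1 kcal/mol and +17.2 kcal/mol; this step's own correction lies inside that range. With the class known, add 16.7 kcal/mol to a further step's electronic reaction energy to get the one in free energy, with a margin of 0.6 kcal/mol, as far as that range reaches from the median; a margin here is on the correction alone, not on the reaction energy's own accuracy. On this step the coarser rule gives -33.9 kcal/mol against -35.5 kcal/mol computed: 1.6 kcal/mol apart, inside the coarser rule's margin of 2.0 kcal/mol. By the class's rule the estimate is -52.0 kcal/mol plus 16.7 kcal/mol, or -35.3 kcal/mol: a gap of 0.2 kcal/mol to the computed -35.5 kcal/mol, inside that rule's margin of 0.6 kcal/mol; the nearer estimate is the class's.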